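Look at the drawing before anything else: `CC(=O)OC[C:3](=[S:7])[O:9][c:2]1ccccc1>>CC(=O)OC[C:3]([S:7][c:2]1ccccc1)=[O:9]`. On the left, C3 carries a double bond to S7 and a single bond to O9, and its third neighbour is a methylene carbon that bears the oxygen of an acetate ester. O9 links C3 to C2, a ring carbon of a phenyl group. On the right, that phenyl group stands on S7, and C3 carries a double bond to O9. What must change? At the ring carbon, C2-S7 forms and C2-O9 breaks. At the other end of the drawing, O9-C3 rises to a double bond and C3-S7 drops to a single bond. The step drawn here, read from left to right, is a 1,3 shift of an aryl group from oxygen to sulfur in O-aryl thiono compounds.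

How high is the barrier of this step? One saddle point can be quoted as several correct numbers. Which kind of energy are you quoting? Which level of theory? Does a surrounding medium move the number?

Fix your reference first: unless the sentence names something else, read every energy as electronic energy at ωB97M-V/def2-TZVP on geometries from B3LYP-D3(BJ)/def2-SVP in the gas phase and every barrier as measured from the reactant at its lowest located minimum. On that footing the saddle point carries a 44.5 kcal/mol barrier above the reactant at its lowest located minimum, in electronic energy at ωB97M-V/def2-TZVP//B3LYP-D3(BJ)/def2-SVP in the gas phase.

Now go through the kinds of energy one at a time. Take zero-point energy next. The saddle point now carries a 42.6 kcal/mol barrier above the reactant at its lowest located minimum, in electronic energy with zero-point energy at ωB97M-V/def2-TZVP//B3LYP-D3(BJ)/def2-SVP in the gas phase. And the next kind along? The calculation arrives at a 42.6 kcal/mol barrier above the reactant at its lowest located minimum, in enthalpy at ωB97M-V/def2-TZVP//B3LYP-D3(BJ)/def2-SVP in the gas phase. Move on to free energy, and you read a 42.9 kcal/mol barrier above the reactant at its lowest located minimum, in free energy (harmonic, 1 atm) at ωB97M-V/def2-TZVP//B3LYP-D3(BJ)/def2-SVP in the gas phase. Change the handling of the low modes, and you have a 42.7 kcal/mol barrier above the reactant at its lowest located minimum, in free energy (low modes after Grimme, 1 atm) at ωB97M-V/def2-TZVP//B3LYP-D3(BJ)/def2-SVP in the gas phase.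

The standard state of a free energy fixes the concentration of each dissolved species, or the pressure of each gas, to which that free energy refers. Switch the reference, and the harmonic treatment gives a 42.9 kcal/mol barrier above the reactant at its lowest located minimum, in free energy (harmonic, 1 M) at ωB97M-V/def2-TZVP//B3LYP-D3(BJ)/def2-SVP in the gas phase. The low-mode treatment gives a 42.7 kcal/mol barrier above the reactant at its lowest located minimum, in free energy (low modes after Grimme, 1 M) at ωB97M-V/def2-TZVP//B3LYP-D3(BJ)/def2-SVP in the gas phase.

What about the level of theory? Keep the geometries and change the method. One set of structures, the saddle point and the minima on both sides as optimised at B3LYP-D3(BJ)/def2-SVP, gives a barrier in electronic energy above the reactant at its lowest located minimum in the gas phase of 42.9 kcal/mol at B3LYP-D3(BJ)/def2-SVP, 42.4 kcal/mol at B3LYP-D3(BJ)/6-31G(d), 41.2 kcal/mol at PBE0-D3(BJ)/def2-TZVP and 44.5 kcal/mol at ωB97M-V/def2-TZVP. Set each against the level of the geometries. From B3LYP-D3(BJ)/def2-SVP to B3LYP-D3(BJ)/6-31G(d)//B3LYP-D3(BJ)/def2-SVP the barrier, counted from the reactant at its lowest located minimum, moves by 0.5 kcal/mol: the two values count as about the same; both barriers are in electronic energy in the gas phase. From B3LYP-D3(BJ)/def2-SVP to PBE0-D3(BJ)/def2-TZVP//B3LYP-D3(BJ)/def2-SVP the barrier, counted from the reactant at its lowest located minimum, falls by 1.7 kcal/mol; both barriers are in electronic energy in the gas phase.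

Last comes the surrounding medium, with two continuum models for each of two solvents. Take the first solvent. The barrier, counted from the reactant at its lowest located minimum, moves by 0.1 kcal/mol on the way from the gas phase into a conductor-like polarizable continuum model of acetonitrile, at B3LYP-D3(BJ)/def2-SVP, in electronic energy: the two values count as about the same; the barrier, counted from the reactant at its lowest located minimum, moves by 0.2 kcal/mol on the way from the gas phase into the SMD (solvation model based on density) continuum model of acetonitrile, at B3LYP-D3(BJ)/def2-SVP, in electronic energy: the two values count as about the same. Now the second solvent. The barrier, counted from the reactant at its lowest located minimum, moves by 0.1 kcal/mol on the way from the gas phase into a conductor-like polarizable continuum model of toluene, at B3LYP-D3(BJ)/def2-SVP, in electronic energy: the two values count as about the same; the barrier, counted from the reactant at its lowest located minimum, moves by 0.1 kcal/mol on the way from the gas phase into the SMD (solvation model based on density) continuum model of toluene, at B3LYP-D3(BJ)/def2-SVP, in electronic energy: the two values count as about the same.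

And where does the step lead? The path ends with a -11.7 kcal/mol reaction energy between the minima at the two ends of the path, in electronic energy at ωB97M-V/def2-TZVP//B3LYP-D3(BJ)/def2-SVP in the gas phase. The geometry's own level gives a -10.7 kcal/mol reaction energy between the minima at the two ends of the path, in electronic energy at B3LYP-D3(BJ)/def2-SVP in the gas phase.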